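The groups at the reacting atoms can be read off the left-hand molecule, `C/[N:1]=[C:8](C1OCCO1)/[CH:2]=[C:6](/C)[O:3][C:4](C)=O`: a methyl group on N1, an acetyl group on O3 and a dioxolane ring on C8. The right-hand molecule is `C[N:1](/[C:8](C1OCCO1)=[CH:2]\[C:6](C)=[O:3])[C:4](C)=O`. The step drawn here, read from left to right, is a 1,5-shift of an acyl group from oxygen to nitrogen.

Read along its chain, the reactant is an imine joined to an enol acetate. N1 is double-bonded to C8, and C8 is singly bonded to C2. C2 bears one hydrogen and is double-bonded to C6, and C6 carries a methyl group as well as O3. O3 is singly bonded to C4, the carbonyl carbon of the acetyl group. The dioxolane ring has five members, two of them oxygen, and it is attached through the carbon between those two oxygens.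

The product is a methyl ketone and an enamide in one chain. N1 has three carbon neighbours: its methyl group, C8 and the acetyl carbon C4. O3 is the ketone oxygen on C6, with no other neighbour.

One bond is new on the product side: N1-C4 forms. One bond is gone: O3-C4 breaks. The acetyl carbon C4 passes from O3 to N1. Along the chain between them, N1-C8 drops to a single bond and C8-C2 rises to a double bond. C2-C6 drops to a single bond and C6-O3 rises to a double bond.

Both levels are run on one set of geometries, from B3LYP-D3(BJ)/def2-SVP; the comparison is of electronic energies in the gas phase; reaction energies are differences between the reactant and the product, each at its lowest located minimum. At B3LYP-D3(BJ)/def2-SVP this step's reaction energy is -10.7 kcal/mol; at B3LYP-D3(BJ)/def2-TZVP it is -10.2 kcal/mol: the reaction energy shifts by +0.5 kcal/mol. Within the class, over 156 counted steps, shifts run from +0.6 kcal/mol to +2.4 kcal/mol in eight cases of ten, with a median of +1.5 kcal/mol; this step, one of those counted, lies under that span. With a further step of this class in hand, add 1.5 kcal/mol to the value at B3LYP-D3(BJ)/def2-SVP, and the result estimates its reaction energy at B3LYP-D3(BJ)/def2-TZVP, give or take 0.9 kcal/mol (how far the span above reaches from its median); the margin is on the shift between the two levels alone, not on how accurate either level is. For this step the rule yields -10.7 kcal/mol plus 1.5 kcal/mol, that is -9.2 kcal/mol, where B3LYP-D3(BJ)/def2-TZVP gives -10.2 kcal/mol, 1.0 kcal/mol away, outside the margin.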